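Let us begin with what the forecaster could see, and what not. It had the two drawn structures, `N/[C:4]([O:7][CH:1]=O)=[CH:2]\O` and `N[C:4](=[O:7])[C@H:2](O)[CH:1]=O`, and the list of bonds that change. It had no energy, no length and no bond order from any calculation. You are now in the same position, so look at the drawing with me.

What has to happen? The formyl carbon C1 hangs on O7, and O7 hangs on C4. C4 carries the amino group and is joined by a double bond to C2, which carries the hydroxyl group. In the product C1 stands on C2. C1-C2 forms. C1-O7 breaks. C4-O7 rises to a double bond, and C4-C2 drops to a single bond. The reacting atoms C1, O7, C4 and C2 form a ring of four atoms at the transition state.

How did the forecaster go on from there? The forecaster reasoned that the amino group and the hydroxyl group both push electron density onto C2, so that C2 should act as a nucleophile toward C1, but it was mistaken about the hydroxyl group, which stands on C2 and pushes density onto C4 instead. It reasoned that the amino group would steady the positive character growing at C4. A tight four-membered arrangement was expected to make the shift costly, and the forecaster thought that the supposed joint push of the two groups and the pull of the formyl carbonyl should bring the cost down again. For the geometry, the forecaster expected the new bond to be still long, because partial overlap should be enough for the enol carbon. The forecaster thought that the old bond would be stretched moderately, since it expected complete cleavage to give up the support from O7. The forecaster judged that both bonds would be midway in their change, and it concluded that the transition state would be central.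

Now to the calculation, and the geometry comes before anything else. Where does the migrating carbon stand at the saddle point? The optimised structure has C1-C2 at 2.12 Å at the transition state, against C1-C2 at 1.52 Å at the product end of the path. The blind forecast of 2.05 Å for C1-C2 at the transition state was 0.07 Å too short, which counts as a hit. And the bond that is given up? It starts as C1-O7 at 1.34 Å at the reactant end of the path, and the saddle point shows C1-O7 at 1.67 Å at the transition state. On this length, the forecast of 1.85 Å for C1-O7 was 0.18 Å too long.

How far have the bonds come? A word on the measure: the charges are IAO charges and the bond orders are of Wiberg's kind, in the IAO basis, at B3LYP-D3(BJ)/def2-SVP. By that measure C1-C2 has made 38% of its change in bond order at the transition state, and C1-O7 has made 49% of its change in bond order. For the pair, the two forming and breaking bonds have made 43% of their change in bond order on average. You can add that the path runs in one stage, with a synchronicity of 0.87 at the transition state. As to the place of the saddle point on the path, the blind forecast that the transition state would be central holds: the saddle point is central.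

What remains is the height. You need the convention here: energies are given in electronic energy at ωB97M-V/def2-TZVP//B3LYP-D3(BJ)/def2-SVP in the gas phase, unless something else is named, and a barrier is counted from the minimum at the reactant end of the path. The step ends with a reaction energy in electronic energy between the minima at the two ends of the path at ωB97M-V/def2-TZVP//B3LYP-D3(BJ)/def2-SVP in the gas phase that comes to -23.5 kcal/mol. How high is the climb? The calculation gives a 37.8 kcal/mol barrier in electronic energy above the minimum at the reactant end of the path at M06-2X/def2-TZVP//B3LYP-D3(BJ)/def2-SVP in the gas phase. At the home level it comes out as a 35.4 kcal/mol barrier in electronic energy above the minimum at the reactant end of the path at ωB97M-V/def2-TZVP//B3LYP-D3(BJ)/def2-SVP in the gas phase. The blind forecast of 33.0 kcal/mol for the barrier in electronic energy above the minimum at the reactant end of the path at ωB97M-V/def2-TZVP//B3LYP-D3(BJ)/def2-SVP in the gas phase was 2.4 kcal/mol too low.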